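What can be read off the drawing before any number is asked for? The reactant `[CH2:1]=[C:4](C)[C:7](=O)[C:5](C)([CH3:3])CN` has a carbonyl carbon, C7, between two different neighbours. On one side stands C4, which bears a methyl group and a double bond to the terminal methylene C1. On the other side stands C5, a carbon with four carbon neighbours: C7, the aminomethyl group, a methyl group, and the methyl carbon C3 that carries H3. With labels the reactant is `C[C:4]([C:7](=O)[C:5](C)(CN)[CH3:3])=[CH2:1]`. The products are `CC(C)=C=O` and `C=C(C)CN`.

Which bonds must change? C1-H3 forms. C3-H3 breaks, and C7-C5 breaks. In the drawing C5-C3 rises to a double bond, C4-C7 rises to a double bond, and C4-C1 drops to a single bond. The reacting atoms C1, C4, C7, C5, C3 and H3 form a ring of six atoms at the transition state.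

What would one expect from the structures alone? The forecaster reasoned that six electrons move around this ring, so the path should run through one transition state in one stage. It reasoned that C7-C5 is the weak bond of the set and should change before C3-H3, with the hydrogen transfer expected to come behind it. The forecaster thought that making a ketene by cutting a carbon-carbon bond should be costly, and it expected the groups on C5 and C4 to ease that cost somewhat. The forecaster judged the products to be two stable molecules, so the transition state should lie midway between the two ends.

Before any of this can be tested, what do the numbers mean? On energies, what follows is electronic energy at B3LYP-D3(BJ)/def2-SVP in the gas phase wherever nothing else is named, with each barrier counted from the minimum at the reactant end of the path. On the bonds, the bond orders are of Wiberg's kind, in the IAO basis and the charges are IAO charges.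

Where do the three bonds stand at the start of the stretch? In the calculation, at 1% of the stretch of the path in which the bonds change the electronic energy at B3LYP-D3(BJ)/def2-SVP in the gas phase is 20.0 kcal/mol above the minimum at the reactant end of the path, with C1-H3 at 2.01 Å (bond order 0.03), C3-H3 at 1.09 Å (0.93), C7-C5 at 1.69 Å (0.86).

The next thing to look at is the top of the path, and there the position of H3 between C3 and C1 and the distance between C7 and C5. At the summit, at 58% of that stretch the energy is 58.1 kcal/mol, with C1-H3 at 1.33 Å (bond order 0.49), C3-H3 at 1.41 Å (0.44), C7-C5 at 2.17 Å (0.37).

How does H3 sit between its two carbons there? C3-H3 and C1-H3 are about equally far along at the transition state.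

How high is the summit? The path's own level has a barrier of 58.1 kcal/mol in electronic energy above the minimum at the reactant end of the path at B3LYP-D3(BJ)/def2-SVP in the gas phase. A single-point energy on the same geometries yields a barrier of 66.5 kcal/mol in electronic energy above the minimum at the reactant end of the path at ωB97M-V/def2-TZVP//B3LYP-D3(BJ)/def2-SVP in the gas phase. As to the height, the blind forecast of 47.0 kcal/mol for the barrier in electronic energy above the minimum at the reactant end of the path at B3LYP-D3(BJ)/def2-SVP in the gas phase was 11.1 kcal/mol too low.

Where does the summit lie between the two ends? The blind forecast that the transition state would be central holds: judged by how far the bond changes have come, the transition state is central.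

Now the sequence. For the carbon-carbon bond, C7-C5 is half changed at 52% of the stretch of the path in which the bonds change. For the bond that gives up the hydrogen, C3-H3 is half changed at 57% of that stretch. The blind forecast that C7-C5 would change before C3-H3 along the path stays open: the calculation does not settle it.

One question remains, the number of stages: the forecast that the path would run in one stage holds: the path has a single stage.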